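Student: In this rearrangement the amide group seems to hop from one carbon to the next. How do I follow that, and how high is the climb?

Tutor: Start with what the drawing of `N[C:3](=O)[C:5](N)(O)[C-:6]=[NH2+:7]` gives you. C5 is a carbon with four single bonds: it bears an amino group, a hydroxyl group, the amide carbon C3 and the carbon C6. C3 carries its own oxygen and its own amino group. C6 is drawn with a negative charge and a double bond to N7, and N7 is drawn with a positive charge and two hydrogens. C6 has no other neighbour apart from C5 and N7.

Now look at `N[C:3](=O)/[C:6]([NH2:7])=[C:5](\N)O`. The amide carbon sits on C6, and N7 is a plain amino group on that same carbon. The amino and hydroxyl groups stay on C5. So C3-C6 forms and C5-C3 breaks. C6-N7 drops to a single bond, and C5-C6 rises to a double bond. The formal charges are gone. The three atoms C3, C5 and C6 make up a ring of three atoms at the transition state, with C3 passing from one corner to the other.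

That leaves these questions. Where do the atoms stand at the start of the stretch in which the bonds change, and what is the energy there? How high is the top, and where on the stretch does it lie? Does the path have one stage or several? And what does the molecule look like beyond the top?

Two conventions come in here: energies are given in electronic energy at B3LYP-D3(BJ)/def2-SVP in the gas phase, unless something else is named, and a barrier is counted from the minimum at the reactant end of the path, and the bond orders are of Wiberg's kind, in the IAO basis.

Watch the two bonds of C3, the old one to C5 and the new one to C6. The calculation gives that at 2% of the stretch of the path in which the bonds change the electronic energy at B3LYP-D3(BJ)/def2-SVP in the gas phase is 8.5 kcal/mol above the minimum at the reactant end of the path, with C3-C6 at 2.27 Å (bond order 0.06), C5-C3 at 1.62 Å (0.81).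

Next, the top of the path. The calculation gives a barrier of 21.3 kcal/mol in electronic energy above the minimum at the reactant end of the path at B3LYP-D3(BJ)/def2-SVP in the gas phase. On the same geometry it gives a barrier of 24.1 kcal/mol in electronic energy above the minimum at the reactant end of the path at ωB97M-V/def2-TZVP//B3LYP-D3(BJ)/def2-SVP in the gas phase. As for its place, the transition state lies at 31% of the stretch of the path in which the bonds change, and judged by how far the bond changes have come, the transition state is central. On the course of the migration, the path runs in one stage.

How far along does each of the two bonds reach its midpoint? By the calculation, C5-C3 is half changed at 30% of the stretch of the path in which the bonds change, and C3-C6 is half changed at 40% of that stretch.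

Finally, go past the top and look at the same two distances again, with the amide carbon now on the side of C6. There the calculation gives that at 74% of the stretch of the path in which the bonds change the electronic energy at B3LYP-D3(BJ)/def2-SVP in the gas phase is -5.6 kcal/mol above the minimum at the reactant end of the path, with C3-C6 at 1.54 Å (bond order 0.95), C5-C3 at 2.19 Å (0.07).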